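`COc1cccc(/[CH:5]=[CH:9]/[CH2:6][SiH2:1]C)c1`

Si1-C5 has to form and Si1-C6 has to break in `COc1cccc(/[CH:5]=[CH:9]/[CH2:6][SiH2:1]C)c1>>COc1cccc([C@H:5]([CH:9]=[CH2:6])[SiH2:1]C)c1`. The step drawn here, read from left to right, is a 1,3-silyl shift of an allylsilane.

Take the drawing atom by atom, and take nothing else on trust. Si1 carries a methyl group and two hydrogens, and on the left it is bonded to C6, the methylene end of the chain. C5 stands at the other end of the three-carbon unit and carries the aromatic ring, which has a methoxy group meta to the chain. C9 lies between C5 and C6 and is bonded to silicon on neither side. The carbon frame has to answer the move of the silicon: C6-C9 rises to a double bond, and C9-C5 drops to a single bond.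

What has to be known? Does silicon let go of C6 and only then reach C5, or does it hold on to both carbons at once? And how far from each carbon does it stand at the saddle point?

The starting geometry has Si1-C6 measuring 1.91 Å at the reactant end of the path. The saddle point shows 2.36 Å for Si1-C5 and 2.43 Å for Si1-C6 at the transition state. The new bond ends with Si1-C5 measuring 1.92 Å at the product end of the path.

Distances are one thing, but how much of each bond is left? Bond orders are Wiberg bond orders in the IAO basis and charges are IAO charges, at B3LYP-D3(BJ)/def2-SVP. The calculation finds an Si1-C5 bond order of 0.24 at the transition state and an Si1-C6 bond order of 0.21. What about the carbon frame in the same structure? There the optimised geometry has a C6-C9 bond order of 1.33 and a C9-C5 bond order of 1.22.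

Those are snapshots, so how far has each bond actually travelled? Si1-C5 has made 27% of its change in bond order, while Si1-C6 has made 79% of its change in bond order. Which one moves first along the whole path? Along the path Si1-C6 changes before Si1-C5. Is there an intermediate to look for? The path runs in one stage. And where on that path does the saddle point stand? On average the two forming and breaking bonds stand at 53% of their change in bond order at the transition state, and this is a central transition state.

Does charge shift between the two carbons as well? The carbon that silicon leaves has -0.51 e on C6 at the reactant end of the path and then -0.42 e on C6 at the transition state. The carbon it moves to has -0.15 e on C5 at the reactant end of the path and then -0.26 e on C5 at the transition state.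

Only now comes the question of cost: how high is the climb? Energies are given in electronic energy at ωB97M-V/def2-TZVP//B3LYP-D3(BJ)/def2-SVP in the gas phase, unless something else is named, and a barrier is counted from the minimum at the reactant end of the path. For this shift the calculation arrives at a barrier of 46.0 kcal/mol in electronic energy above the minimum at the reactant end of the path at ωB97M-V/def2-TZVP//B3LYP-D3(BJ)/def2-SVP in the gas phase. And where does the step end? It closes with a reaction energy in electronic energy between the minima at the two ends of the path at ωB97M-V/def2-TZVP//B3LYP-D3(BJ)/def2-SVP in the gas phase that comes to 3.6 kcal/mol.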